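Note to self on the pair, starting from the drawings. The ylide `C/[N+:4]([CH2-:5])=[CH:8]\C` has a methyl on N4, a methyl on C8 and a bare methylene end at C5; formally N4 bears the plus charge and C5 the minus charge. The alkyne `CO[C:7]#[C:3]C` has a methyl on C3 and the methoxy group on C7. Its partner in the other member is `CS[C:7]#[C:3]C`, with a methylthio group on C7. That is the one change. Drawn whole, the methoxy member is `C/[N+:4]([CH2-:5])=[CH:8]\C.CO[C:7]#[C:3]C>>CO[C:7]1=[C:3](C)[C@H:8](C)[N:4](C)[CH2:5]1`. Two bonds form, C8-C3 and C5-C7, and C8-N4 drops to a single bond. C3-C7 is drawn triple on the left and double on the right. So the varied group sits directly on an atom that gains a bond, and one atom away from C3, which gains the other.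

The forecaster reasoned that the ylide was an electron-rich dipole whose filled orbital would donate into the empty orbital of the alkyne. A methoxy group on C7 would be a strong pi donor through a short bond, and it would make the alkyne a poor acceptor. The forecaster argued that a methylthio group would donate more weakly, because the sulfur lone pair should overlap poorly across the longer carbon-sulfur bond. The forecaster thought that sulfur would also pull the empty orbital of the alkyne down. The forecaster concluded that the methylthio member should have the lower barrier, and that a moderate gap would separate the two.

The level is ωB97M-V/def2-TZVP//B3LYP-D3(BJ)/def2-SVP in the gas phase and the energies are given in electronic energy, unless something else is named; a barrier is counted from the separated molecules. The blind forecast that the methylthio member would have the lower barrier holds: the barrier in electronic energy above the separated molecules at ωB97M-V/def2-TZVP//B3LYP-D3(BJ)/def2-SVP in the gas phase for the methoxy member, -0.4 kcal/mol, is higher than that for the methylthio member, -3.2 kcal/mol. Now the size of the gap: the blind forecast of 2.5 kcal/mol for the gap by which the methylthio member would lie below the other, both barriers taken in electronic energy above the separated molecules at ωB97M-V/def2-TZVP//B3LYP-D3(BJ)/def2-SVP in the gas phase, came out 0.3 kcal/mol too small, which counts as a hit. Going from one group on C7 to the other, the barrier in electronic energy above the separated molecules at ωB97M-V/def2-TZVP//B3LYP-D3(BJ)/def2-SVP in the gas phase of the methoxy member lies 2.8 kcal/mol above that of the methylthio member.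

On to the transition states, one forming bond at a time. The bond orders are of Wiberg's kind, in the IAO basis, at B3LYP-D3(BJ)/def2-SVP. The bond to look at next is C5-C7, at the carbon carrying the changed group, and then C8-C3. At the transition state of the methylthio member, C8-C3 and C5-C7 are about equally far along. Setting member against member, the two members are about the same in the mean share of their change in bond order that the two forming bonds have made, the share of its change in bond order that C8-C3 has made and the share of its change in bond order that C5-C7 has made, all at the transition state. How evenly do the two bonds change in each? The synchronicity at the transition state of the methoxy member, 0.84, is smaller than that at the transition state of the methylthio member, 0.95. As for the position on the path, the transition state is early in both members.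

The step ends at the rings `CO[C:7]1=[C:3](C)[C@H:8](C)[N:4](C)[CH2:5]1` and `CS[C:7]1=[C:3](C)[C@@H:8](C)[N:4](C)[CH2:5]1`, each with five ring atoms and the varied group still on C7. For these two ends, the reaction energy in electronic energy between the separate, relaxed molecules of the two sides at ωB97M-V/def2-TZVP//B3LYP-D3(BJ)/def2-SVP in the gas phase for the methylthio member, -91.9 kcal/mol, is higher than that for the methoxy member, -98.9 kcal/mol. Last, the two barriers once again: the barrier in electronic energy above the separated molecules at B3LYP-D3(BJ)/def2-SVP in the gas phase for the methylthio member, -5.6 kcal/mol, is lower than that for the methoxy member, -2.1 kcal/mol.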